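Take this step, and look at which groups sit on the reacting atoms: `CCC/[C:8]([CH-:6][N+:1]#[C:2]C)=[N:5]\C>>CCC[c:8]1[cH:6][n:1][c:2](C)[n:5]1C`. The step drawn here, read from left to right, is a ring closure of a C-imidoyl nitrile ylide to an imidazole. What do you find along the reactant? Start at C2: it bears a methyl group and is joined to N1 by a triple bond. N1 carries the formal positive charge and is bonded to C6. C6 is a carbon with one hydrogen and the formal negative charge, and its other neighbour is C8. C8 bears the propyl group and is double-bonded to N5, and N5 bears a methyl group. So you have an open chain of five atoms, C2, N1, C6, C8 and N5, with a carbon at one end and a nitrogen at the other. The two formal charges sit on neighbouring atoms, and the molecule as a whole is neutral.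

Which bond has to form? One bond is new: C2-N5 forms and joins the two ends of that chain. What of the bonds already there? Write the product with localised double bonds and you can read them off. The triple bond C2-N1 drops to a double bond, C8-N5 drops to a single bond, and C6-C8 rises to a double bond. Does anything break? No bond breaks, and no hydrogen changes its place. What do you get? A five-membered ring, the imidazole `CCCc1cnc(C)n1C`, with no formal charges left.

Geometries from B3LYP-D3(BJ)/def2-SVP; on them electronic energies in the gas phase, barriers from the reactant at its lowest located minimum. At B3LYP-D3(BJ)/def2-SVP this step's barrier is 2.6 kcal/mol, at ωB97M-V/def2-TZVP 1.7 kcal/mol: a move by -0.9 kcal/mol. Eight of ten of the 42 steps of its class computed alike show a move between -0.9 kcal/mol and +1.0 kcal/mol, with a median of -0.5 kcal/mol: this step lies at the lower edge of that span. A small median move, -0.5 kcal/mol: what counts on a next step of this class computed alike is the allowance, 1.5 kcal/mol around the barrier at B3LYP-D3(BJ)/def2-SVP with the median added: it held in eight of ten or more of these steps. This step's own sum, 2.1 kcal/mol, misses its barrier at ωB97M-V/def2-TZVP by 0.4 kcal/mol: within the allowance; without the median added the miss is 0.9 kcal/mol; this step is one of the 42 steps counted.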